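The forecaster thought at once of a ring-closing addition between a four-carbon unit and a two-carbon unit. What follows retells that line of thought and then goes through the computed answer point by point.

The drawn structures give the frame. To fix the names, partner A is `[CH2:6]=[CH:4][C:1](=[CH2:7])F`, which bears C1, C4, C6 and C7, and partner B is `[CH2:3]=[CH:8]C(=O)OC`, which bears C3 and C8. The fluorine stands on C1, which is joined to C4 and to C7. The ester group stands on C8. Two new bonds have to be made: C6-C3 forms, and C7-C8 forms. In the drawn product the old double bonds are single, and the one double bond left in the new six-membered ring lies between C4 and C1.

The forecaster reasoned that the fluorine, standing away from the bond-making carbons, should disturb the electronics only mildly. It reasoned that the ester group should therefore shape the way the two ends meet. The forecaster argued that an unsymmetrical two-carbon unit should give an uneven approach. The contact at the unsubstituted carbon C3 was expected to be the shorter of the two, while the contact at the ester-bearing carbon C8 was expected to be the longer. For the height of the climb, the forecaster pictured a normal pairing of a richer four-carbon unit with a poorer two-carbon unit, and it thought that the barrier should take the value usual for such pairs. The forecaster judged that additions of this kind should still have long forming bonds at the saddle point, so that the ring would be only partly made there. From that the forecaster concluded that the transition state would be early.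

Now the calculation. The reacting atoms at the transition state form a ring of six atoms, the arrangement is endo, with the ester carbonyl group s-cis to the C3-C8 double bond, and the path runs in one stage. The saddle point carries a single imaginary frequency of 466i cm-1.

Start with the geometry, at the end away from the ester group. The optimised structure has C6-C3 measuring 2.11 Å at the transition state. On this distance, the forecast of 2.18 Å for C6-C3 was 0.07 Å too long, which counts as a hit. For scale, the finished bond appears as C6-C3 measuring 1.53 Å at the product end of the path.

At the ester-bearing end the same structure shows C7-C8 measuring 2.42 Å at the transition state. The forecast of 2.45 Å for C7-C8 was 0.03 Å too long, which counts as a hit. When the ring is complete one finds C7-C8 measuring 1.54 Å at the product end of the path.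

How much electron density moves between the two molecules on the way up? A word on terms: by bond order is meant the Wiberg bond order in the IAO basis, by charge the IAO charge, at B3LYP-D3(BJ)/def2-SVP. By that count, partner A has given up 0.08 e of charge at the transition state, and partner B has taken up 0.08 e of charge at the transition state.

Next comes the energy, and a convention is needed for it: energies are given in electronic energy at ωB97M-V/def2-TZVP//B3LYP-D3(BJ)/def2-SVP in the gas phase, unless something else is named, and a barrier is counted from the separated molecules. The overall change comes out as a reaction energy of -46.8 kcal/mol in electronic energy between the separate, relaxed molecules of the two sides at ωB97M-V/def2-TZVP//B3LYP-D3(BJ)/def2-SVP in the gas phase. For the climb to the saddle point the computed result is a barrier of 18.2 kcal/mol in electronic energy above the separated molecules at ωB97M-V/def2-TZVP//B3LYP-D3(BJ)/def2-SVP in the gas phase. Set against this number, the blind forecast of 18.5 kcal/mol for the barrier in electronic energy above the separated molecules at ωB97M-V/def2-TZVP//B3LYP-D3(BJ)/def2-SVP in the gas phase was 0.3 kcal/mol too high, which counts as a hit.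

That leaves the question of how much bonding is in place at the top. Along the carbon frame of partner A the calculation finds C6-C4 with a bond order of 1.47 at the transition state, C4-C1 with a bond order of 1.33 and C1-C7 with a bond order of 1.50. In partner B there is C3-C8 with a bond order of 1.47. For the new bonds, C6-C3 stands at 43% of its change in bond order, and C7-C8 stands at 27% of its change in bond order. Across the pair, the two forming bonds have made 35% of their change in bond order on average. Concerning where the saddle point lies along the way, the blind forecast that the transition state would be early holds: this is an early transition state.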